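Look at the drawing with me, `O=[C:8]=[CH:1]/[CH:3]=[C:7](/c1ccc(Br)cc1)[CH:9]=[CH2:4]>>O=[C:8]1[CH2:4][CH:9]=[C:7](c2ccc(Br)cc2)[CH:3]=[CH:1]1`, and start with the groups at the reacting atoms. C8 is the central carbon of the ketene, double-bonded to its oxygen and to C1, a carbon with one hydrogen. C4 is the methylene end of a vinyl group, and that vinyl group is attached to C7, which also carries the para-bromophenyl group. As drawn, from left to right, this step is a six-electron ring closure of a dienylketene to a cyclohexa-2,4-dienone.

What is the molecule on the left? It is an open chain: the ketene carbon C1 is joined to C3, C3 is double-bonded to C7, and the vinyl carbons C9 and C4 end the chain. And the molecule on the right? It is a six-membered ring of C8, C4, C9, C7, C3 and C1, with C8 now a carbonyl carbon and C4 a methylene group between C8 and C9. Which bond is new? You have one, C8-C4. Which bonds are gone? None is gone outright, but three double bonds are lost as double bonds. C8-C1 drops to a single bond. C3-C7 drops to a single bond, and so does C9-C4. Where do the new double bonds lie? C1-C3 rises to a double bond, and C7-C9 rises to a double bond.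

The energies are electronic, in the gas phase; both levels are run on one set of geometries, from B3LYP-D3(BJ)/def2-SVP; by reaction energy is meant the difference between the minima at the two ends of the path. This step's reaction energy is -26.7 kcal/mol at M06-2X/def2-TZVP and -28.7 kcal/mol at ωB97M-V/def2-TZVP: a shift of -2.0 kcal/mol. Over 67 counted steps of this class, the median shift is -2.0 kcal/mol and eight of ten fall between -2.4 kcal/mol and -1.8 kcal/mol; this step, one of those counted, lies inside that span. For a further step of this class, take 2.0 kcal/mol off the value at M06-2X/def2-TZVP, and the result estimates that step's reaction energy at ωB97M-V/def2-TZVP, usually to within 0.4 kcal/mol (how far that span reaches from its median); the margin tells how well the one level can stand in for the other in this class, not how accurate either is. On this step -26.7 kcal/mol less 2.0 kcal/mol gives -28.7 kcal/mol, which is the value computed at ωB97M-V/def2-TZVP to the tenth.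

How often such an estimate holds was counted on some computed cases of the class; for further cases it may hold less often.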